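Which bonds have to be made and which broken can be read from the labels of the drawn reaction: `N#C[CH2:6][CH2:4][CH2:2][CH3:9]>>[CH2:9]=[CH2:2].N#C[CH:6]=[CH2:4].[H][H]`. The class of this step gathers steps that start from one molecule, drawn from two public data sets and recomputed at one level, in each of which, as here, a hydrogen-hydrogen bond forms, a carbon-carbon bond breaks, two carbon-hydrogen bonds break and two carbon-carbon single bonds become double bonds. The sorting looks at the changing bonds and at which of them share an atom, at nothing beyond in the molecule; the members hold up to 8 non-hydrogen atoms.

H9-H6 is the one bond to be made, and its two hydrogens start on separate carbons of a single chain. The reactant is pentanenitrile, in which C6, C4, C2 and C9 stand in an unbranched row with the cyano group on C6. C6 is a methylene carbon carrying H6 and one further hydrogen. C4 and C2 are methylene carbons with two hydrogens each and no substituent. C9 is the terminal methyl carbon, carrying H9 and two further hydrogens. The bonds that break are C6-H6, C9-H9 and C2-C4, and the loss of C2-C4 parts the row into two pairs of carbons, C9 with C2 and C4 with C6. At the saddle point the reacting atoms H6, C6, C4, C2, C9 and H9 form a ring of six atoms. One molecule gives three: ethene, in which C9-C2 rises to a double bond; acrylonitrile, in which C4-C6 rises to a double bond; and dihydrogen. C9, C2 and C4 are now methylene ends, and C6 bears one hydrogen and the cyano group.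

One level throughout, B3LYP-D3(BJ)/def2-SVP, geometries and harmonic frequencies included; 298.15 K, an ideal gas at 1 atm; in this class one molecule passes through the saddle point; each barrier is taken from the minimum at the reactant end of the path. From electronic to Gibbs free energy a barrier adds three changes: zero-point energy, thermal enthalpy, and entropy times minus the temperature. This step's barrier is 93.0 kcal/mol in electronic energy and 85.0 kcal/mol in free energy: a correction of -8.0 kcal/mol. A lone molecule gives up neither its translation nor much of its rotation on the way up, so the entropy term stays small: -0.2 kcal/mol. The class is counted over 32 steps: their median correction is -7.0 kcal/mol, and four in five of them fall between -8.3 kcal/mol and -5.2 kcal/mol; the step told here lies inside that range. The rule to carry over: electronic barrier less 7.0 kcal/mol gives the barrier in free energy, within 1.8 kcal/mol for at least four in five counted steps. On this step the rule predicts 86.0 kcal/mol, the calculation finds 85.0 kcal/mol, 1.0 kcal/mol away, inside the margin. With the geometries unchanged, a better level, ωB97M-V/def2-TZVP, gives this step an electronic barrier of 100.7 kcal/mol.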